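Which carbon of a triple bond ends up carrying the sulfur when `C[S:5][OH:4]` adds across `[CH:2]#[C:7]c1cccs1`? Let's read the two molecules before anything else. The alkyne has two carbons that you can tell apart: C2 carries a hydrogen, and C7 carries the thiophene ring. In the other partner, S5 carries a methyl group and is joined to O4, and O4 holds H4. What has to happen? H4 must leave O4 and go to one alkyne carbon, and S5 must bond to the other one. That gives you a fork.

Here is one branch: `c1csc([C:7]#[CH:2])c1.C[S:5][OH:4]>>C[S@@:5](/[CH:2]=[CH:7]/c1cccs1)=[O:4]`. This is the sulfur at less substituted carbon path. C2-S5 forms, C7-H4 forms and O4-H4 breaks. The product, `C[S@](=O)/C=C/c1cccs1`, has sulfur on the terminal carbon.

Here is the other branch: `c1csc([C:7]#[CH:2])c1.C[S:5][OH:4]>>C[S@:5]([C:7](c1cccs1)=[CH2:2])=[O:4]`. This is the sulfur at more substituted carbon path. The two carbons swap roles: C7-S5 forms, C2-H4 forms and O4-H4 breaks. The product, `[CH2:2]=[C:7](c1cccs1)[S@@:5](C)=[O:4]`, has sulfur on the carbon that bears the ring, and it ends in a methylene group. In both drawings, the link between C2 and C7 goes from triple to double, and the link between S5 and O4 goes from single to double. Each branch, then, forms two bonds and breaks one.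

Three questions are open. How far have these bonds come at each transition state? What barrier does each path have? And does the calculation separate the two paths?

Start with the bonds, and note the yardstick: bond orders are Wiberg bond orders in the IAO basis, at B3LYP-D3(BJ)/def2-SVP. Where does the saddle point sit along each path? The transition state is early in both paths.

Now walk along the sulfur at less substituted carbon path. Two new bonds are under way here. How far has each come? C2-S5 has covered 49% of the way to its product bond order at the transition state of the sulfur at less substituted carbon path, and C7-H4 has covered 31% of the way to its product bond order.

Turn to the sulfur at more substituted carbon path and put the same question to its two new bonds. C2-H4 has covered 36% of the way to its product bond order at the transition state of the sulfur at more substituted carbon path, and C7-S5 has covered 43% of the way to its product bond order.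

Now you need energies, and here is the convention for them: unless the sentence names something else, read every energy as electronic energy at ωB97M-V/def2-TZVP on geometries from B3LYP-D3(BJ)/def2-SVP in the gas phase and every barrier as measured from the separated molecules. What barrier does each path have from that common zero? In the calculation, the barrier in electronic energy above the separated molecules at ωB97M-V/def2-TZVP//B3LYP-D3(BJ)/def2-SVP in the gas phase on the sulfur at more substituted carbon path, 12.1 kcal/mol, and that on the sulfur at less substituted carbon path, 12.8 kcal/mol, are about the same. How wide is the gap? The barrier in electronic energy above the separated molecules at ωB97M-V/def2-TZVP//B3LYP-D3(BJ)/def2-SVP in the gas phase of the sulfur at less substituted carbon path and that of the sulfur at more substituted carbon path lie 0.7 kcal/mol apart, which counts as about the same.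

So which carbon takes the sulfur? The sulfur at more substituted carbon path and the sulfur at less substituted carbon path lie too close to name a winner. And what about the two products? The reaction energy in electronic energy between the separate, relaxed molecules of the two sides at ωB97M-V/def2-TZVP//B3LYP-D3(BJ)/def2-SVP in the gas phase on the sulfur at more substituted carbon path, -32.1 kcal/mol, and that on the sulfur at less substituted carbon path, -32.3 kcal/mol, are about the same.

What, then, sets the two transition states apart? Begin with what they share: the two paths are about the same in the mean share of their change in bond order that the three forming and breaking bonds have made and the share of its change in bond order that O4-H4 has made, all at the transition state. Now look for the differences, one question at a time. How evenly do the bonds change on each path? The synchronicity at the transition state of the sulfur at more substituted carbon path, 0.94, is larger than that at the transition state of the sulfur at less substituted carbon path, 0.84.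

Take the sulfur at less substituted carbon path again and compare its three bonds. At the transition state of the sulfur at less substituted carbon path, C7-H4 is less advanced than C2-S5, and at the transition state of the sulfur at less substituted carbon path, O4-H4 is less advanced than C2-S5. What about the two bonds to the moving hydrogen? At the transition state of the sulfur at less substituted carbon path, O4-H4 and C7-H4 are about equally far along. Ask the same of the other path. At the transition state of the sulfur at more substituted carbon path, O4-H4 and C2-H4 are about equally far along.

One last comparison, for you to weigh against the barriers you have already seen: the barrier in electronic energy above the separated molecules at B3LYP-D3(BJ)/def2-SVP in the gas phase on the sulfur at more substituted carbon path, 5.7 kcal/mol, is lower than that on the sulfur at less substituted carbon path, 7.4 kcal/mol.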